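`COc1cccc([N:3]([SiH3:8])[C:7](C)=[O:6])c1>>COc1cccc(/[N:3]=[C:7](\C)[O:6][SiH3:8])c1`

`CC[N:3]([SiH3:8])[C:7](C)=[O:6]>>CC/[N:3]=[C:7](\C)[O:6][SiH3:8]`

As drawn, from left to right, either reaction is a 1,3-shift of a silyl group from nitrogen to oxygen.

The single change between the two structures is the group on N3: a ring in the 3-methoxyphenyl member, a two-carbon chain in the ethyl member. Each reactant is an amide whose nitrogen, N3, carries three substituents: that group, the silyl group with its silicon Si8, and an acetyl group, in which the carbonyl carbon C7 bears a methyl group and the double-bonded oxygen O6. The reacting atoms are the same in both reactions. The Si8-O6 bond forms and the Si8-N3 bond breaks, so the silyl group ends on O6. N3-C7 rises to a double bond, and C7-O6 drops to a single bond. The varied group stands directly on N3, the atom whose bond to Si8 breaks. In the ethyl member a methylene carbon is attached to N3, and a methyl carbon ends the chain. In the 3-methoxyphenyl member a ring carbon is attached to N3, and the methoxy group stands on the ring at the meta position, two ring bonds from that carbon. Each product is a silyl imidate in which N3 still bears the varied group and C7 still bears its methyl group.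

One set of geometries, from the gas phase, serves both media; every barrier below is an electronic energy at B3LYP-D3(BJ)/def2-SVP; a barrier means, for both members, the height above the reactant at its lowest located minimum; a gap is called only where it is larger than 1.0 kcal/mol. In the gas phase the barrier is 12.2 kcal/mol for the 3-methoxyphenyl member and 13.6 kcal/mol for the ethyl member; between the two lies a gap of 1.4 kcal/mol, the 3-methoxyphenyl member being the lower. For the 3-methoxyphenyl member the barrier in a conductor-like polarizable continuum model of acetonitrile is 12.5 kcal/mol, for the ethyl member it is 13.8 kcal/mol; between the two lies a gap of 1.3 kcal/mol, the 3-methoxyphenyl member being the lower. From the gas phase to the conductor-like model of acetonitrile the 3-methoxyphenyl member's barrier moves by +0.3 kcal/mol and the ethyl member's by +0.2 kcal/mol: the gap (the ethyl member's barrier less the 3-methoxyphenyl member's) goes from +1.4 kcal/mol to +1.3 kcal/mol and so moves by 0.1 kcal/mol. Taking the counted pairs of the class together, 244 pairs of 171 reactions, a barrier's move has a median size of 0.8 kcal/mol, a gap's move one of 0.2 kcal/mol, and eight of ten gaps move by no more than 0.5 kcal/mol; counted over the 162 pairs whose gap is called in the gas phase: the same order in the conductor-like model of acetonitrile in 152, the other order in none, too close to call in 10; this pair is among those counted. If a further pair of this class is in question, the gap in the gas phase carries over to the conductor-like model of acetonitrile as it is, within 0.5 kcal/mol in eight cases of ten; against a gap's 0.2 kcal/mol, a barrier's own median move is 0.8 kcal/mol: twice as much or more; the 0.5 kcal/mol comes from the spread of the gaps' moves and holds nothing of the error of the continuum model. For this pair the gap's move is 0.1 kcal/mol: within the 0.5 kcal/mol of eight in ten; the pair's order holds: the 3-methoxyphenyl member has the lower barrier in the gas phase and in the conductor-like model of acetonitrile.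

How often such an estimate holds was counted on some computed cases of the class; for further cases it may hold less often.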